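Reading `F[C:3]([CH:8]=[CH2:2])=[CH2:1].COC(=O)[C:5](Cl)=[CH2:7]>>COC(=O)[C@:5]1(Cl)[CH2:2][CH:8]=[C:3](F)[CH2:1][CH2:7]1` as drawn: on the diene, fluorine sits on C3, an inner carbon, and C8, the other inner carbon, carries a hydrogen. The two ends of the diene, C1 and C2, are bare methylene carbons, C1 next to the fluorine-bearing C3 and C2 next to C8. The other molecule is a methyl acrylate with chlorine on its substituted alkene carbon: C5 bears both the chlorine and the methoxycarbonyl group, and C7 is a bare methylene end. Two bonds form: C2-C5 joins one diene end to the substituted alkene carbon, and C1-C7 joins the other diene end to the methylene carbon. C5-C7 drops to a single bond, C2-C8 drops to a single bond, C3-C1 drops to a single bond, and C8-C3 rises to a double bond. The product has a new ring of six carbons, with C5 now a ring carbon carrying chlorine and ester, and the fluorine on C3 sitting on the ring's one double bond. The transition state is the endo one, with the methoxycarbonyl group as reference, and s-cis at the carbonyl on C5.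

42 reactions that we have computed ourselves make up a card (the numbers of one class's reactions, counted together) of this reaction's class: each is, as drawn, a Diels-Alder reaction; they all pair a 2-substituted open-chain diene with a 1,1-disubstituted alkene; where a reaction has more than one path, the card counts the one that puts the dienophile's carbonyl, cyano or nitro group endo (under the diene, towards its two inner carbons) and places the carbon that bears it 1,4 to the diene's substituted carbon on the new ring. At ωB97M-V/def2-TZVP//B3LYP-D3(BJ)/def2-SVP in the gas phase, all energies are electronic; a barrier counts from the separated molecules. With 16.1 kcal/mol as their median, eight of ten of the card's barriers fall between 12.9 kcal/mol and 18.7 kcal/mol. As an estimate for a member left out, the median of the others has a mean absolute error of 1.8 kcal/mol; for 60% of the members it lies within two kcal/mol. The other members' median gives this reaction 16.1 kcal/mol. This reaction's barrier from the calculation itself is 17.7 kcal/mol. Among the card's barriers this one lies inside the span that holds eight of ten. 1.6 kcal/mol too low: so the estimate came out, a miss about as large as the card's mean error of 1.8 kcal/mol. At the saddle point, C2-C5 measures 2.52 Å to 2.87 Å in eight of ten of the card's reactions, 2.70 Å by the card's estimate and 2.59 Å in the calculation; C1-C7 measures 1.97 Å to 2.08 Å in eight of ten of the card's reactions, 2.02 Å by the card's estimate and 2.02 Å in the calculation. C2-C5 is the longer of the two forming bonds in the card's estimate and in the calculation alike.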